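Start with the groups in `C=[C:7]1[C:8](=O)[CH:4](C)[CH:1]1C>>C/[CH:4]=[CH:1]/C.C=[C:7]=[C:8]=O`: C1 and C4 each carry a methyl group and a hydrogen, C8 carries the carbonyl oxygen, and C7 carries a methylene end through a double bond. The class of this step gathers steps that start from one molecule, drawn from two public data sets and recomputed at one level, in each of which, as here, two carbon-carbon bonds break and two carbon-carbon single bonds become double bonds. Of a structure only the changing bonds, and which of them have an atom in common, decide on membership; 10 non-hydrogen atoms is the largest member's size. What is the reactant, then? It is a ketone on a ring of four carbons, and you can walk that ring by its bonds: C4-C8, C8-C7, C1-C7, C4-C1. Which bonds are lost? C4-C8 breaks, and in the same step C1-C7 breaks; these two bonds share no atom. What becomes of the other two ring bonds? C4-C1 rises to a double bond, and C8-C7 rises to a double bond. How many molecules do you hold at the end? Two. The products are `C/[CH:4]=[CH:1]/C`, an alkene drawn trans, whose new double bond joins C4 and C1, and `C=[C:7]=[C:8]=O`, an open chain in which C7 now bears two double bonds and no hydrogen, and C8 bears one double bond to C7 and one to its oxygen. Measured from the minimum at the reactant end of the path, the two barriers share one level, B3LYP-D3(BJ)/def2-SVP in the gas phase, which also gave geometries and harmonic frequencies; in this class one molecule passes through the saddle point. No vibration is ever at rest; what all of them keep at absolute zero is the zero-point energy, and its change enters the barrier. For this step the calculation gives 60.8 kcal/mol in electronic energy and 57.7 kcal/mol with zero-point energy: its correction is -3.1 kcal/mol. In the 63 steps counted for this class the median correction is -3.1 kcal/mol, four in five from -4.4 kcal/mol to -2.0 kcal/mol; this step's correction lies inside that range. On a further step of the class take 3.1 kcal/mol off the electronic barrier and keep a margin of 1.3 kcal/mol: that held in at least four of five counted steps. Applied here the rule yields 57.7 kcal/mol, the calculation 57.7 kcal/mol; that leaves 0.0 kcal/mol, which is inside the margin.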